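`N#CC[C:6](CC#N)=[S+:4][O-:2].CC[C:3]#[C:1]C`

Two bonds to make, C6-C1 and O2-C3, and none to break outright, in `N#CC[C:6](CC#N)=[S+:4][O-:2].CC[C:3]#[C:1]C>>CC[C:3]1=[C:1](C)[C:6](CC#N)(CC#N)[S:4][O:2]1`. The step drawn here, read from left to right, is a 1,3-dipolar cycloaddition of a sulfine (a thiocarbonyl oxide) to an alkyne.

Left side, the sulfine `N#CC[C:6](CC#N)=[S+:4][O-:2]`: C6 is double-bonded to S4, S4 carries a formal plus charge, and O2, joined to S4, carries a formal minus charge. C6 also bears two cyanomethyl groups, each a methylene carbon with a cyano group on it. Its partner is the alkyne `C[C:1]#[C:3]CC`, where C1 and C3 are the triple-bonded carbons, C1 with a methyl group and C3 with an ethyl group.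

Right side, a single molecule, `CC[C:3]1=[C:1](C)[C:6](CC#N)(CC#N)[S:4][O:2]1`, with no formal charges left. C6-S4 drops to a single bond, and C6 now has four single bonds: to S4, to C1 and to the two methylene carbons. C1-C3 is drawn as a double bond here, down from the triple bond of the alkyne. S4-O2 is drawn single on both sides. The new ring has five members, one oxygen, one sulfur and three carbons, running O2, C3, C1, C6, S4 and back to O2.

A reaction energy is the difference between the separate, relaxed molecules of the two sides; both levels are run on one set of geometries, from B3LYP-D3(BJ)/def2-SVP; electronic energies in the gas phase are used throughout. From B3LYP-D3(BJ)/def2-SVP to B3LYP-D3(BJ)/def2-TZVP this step's reaction energy goes from -63.6 kcal/mol to -45.8 kcal/mol: the reaction energy shifts by +17.8 kcal/mol. In this class, with 679 steps counted, the shift has its median at +19.0 kcal/mol; +17.7 kcal/mol to +20.7 kcal/mol holds eight of ten; among those counted, this step lies inside that span. As to a further step of the class, the class's rule gives that step's reaction energy at B3LYP-D3(BJ)/def2-TZVP as the one at B3LYP-D3(BJ)/def2-SVP plus 19.0 kcal/mol, allowing 1.7 kcal/mol, as far as that span reaches from the median; it is the shift's spread that the margin measures: how near either level comes to the true value is another matter. On this step: -63.6 kcal/mol plus 19.0 kcal/mol gives -44.6 kcal/mol, where B3LYP-D3(BJ)/def2-TZVP gives -45.8 kcal/mol, a gap of 1.2 kcal/mol, inside the margin.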